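`N#Cc1ccc([N:9]=[N+:8]=[N-:7])cc1.C[CH:6]=[CH2:4]>>C[C@H:6]1[N:7]=[N:8][N:9](c2ccc(C#N)cc2)[CH2:4]1`

`N#Cc1ccc([N:9]=[N+:8]=[N-:7])cc1.CO[CH:6]=[CH2:4]>>CO[C@@H:6]1[N:7]=[N:8][N:9](c2ccc(C#N)cc2)[CH2:4]1`

Taken from left to right as drawn, each of the two reactions is a 1,3-dipolar cycloaddition of an azide to an alkene.

Both the methyl member and the methoxy member start from the same azide: a benzene ring with a cyano group and, para to it, the nitrogen chain N9, N8, N7, in which N9 stands on the ring, N8 bears a positive formal charge and N7 a negative one. Beside the azide, the left-hand side holds an alkene, with C4 as its methylene end and C6 as the other carbon of the double bond: propene in the methyl member, methoxyethene in the methoxy member. The right-hand side of each reaction is a single molecule, a ring of five atoms in the order N9, N8, N7, C6, C4, with the cyanophenyl ring on N9. That ring has two bonds that the left-hand side lacks: N9-C4 and N7-C6 are new bonds. N9-N8 drops to a single bond, C4-C6 drops to a single bond, and the two formal charges are gone; no pair of atoms bonded on the left-hand side comes apart. The one group changed from one member to the other stands on C6: a methyl group in the methyl member, and a methoxy group, attached through its oxygen, in the methoxy member. On the left-hand side it sits on an alkene carbon, on the right-hand side on a ring carbon bonded to N7 and C4; on both sides it sits on an atom whose bonds change.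

Neither the kind of energy nor the level changes: each number is an electronic reaction energy at B3LYP-D3(BJ)/def2-SVP; in the solvent model no structure is relaxed again: reactants and products stand as optimised in the gas phase; lower means more negative or less positive, and a lower member is named only where the two differ by more than 1.0 kcal/mol; for both members the reaction energy is taken between the separate, relaxed molecules of the two sides, right-hand side less left-hand side.

In the gas phase, -30.4 kcal/mol is computed as the reaction energy of the methyl member, -27.0 kcal/mol as that of the methoxy member; the two differ by 3.4 kcal/mol, with the methyl member the lower.

In a conductor-like polarizable continuum model of toluene the reaction energy of the methyl member is -31.6 kcal/mol and that of the methoxy member -27.7 kcal/mol: a difference of 3.9 kcal/mol, and the methyl member lies lower.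

The difference, the methoxy member's reaction energy less the methyl member's, is itself a reaction energy: that of a formal exchange, the methoxy member's reaction run forwards and the methyl member's run backwards.

The shifts from the gas phase to the conductor-like model of toluene are -1.2 kcal/mol (the methyl member) and -0.7 kcal/mol (the methoxy member): the difference goes from +3.4 kcal/mol to +3.9 kcal/mol, a change of 0.5 kcal/mol.

For this class the count runs over 837 pairs, which draw on 758 reactions: the median shift of a reaction energy is 0.5 kcal/mol in size, the median change of a difference 0.3 kcal/mol; eight in ten differences change by 0.7 kcal/mol or less; 574 pairs can be ranked in the gas phase, and in the conductor-like model of toluene the ranking is unchanged in 541, reversed in none and lost, as too close, in 33; this pair is one of the pairs counted for the class.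

Given a further pair from this class, the difference in the gas phase serves as the estimate in the conductor-like model of toluene, to within 0.7 kcal/mol eight times out of ten; the ranking is kept in 541 of 574 ranked pairs; for a single reaction energy the median shift is 0.5 kcal/mol: above a difference's 0.3 kcal/mol, yet under twice that; agreement between the two settings is counted; the accuracy of the continuum model is a separate matter.

This pair: a change of 0.5 kcal/mol in the difference, within the 0.7 kcal/mol that covers eight pairs in ten; and the methyl member keeps the lower reaction energy from the gas phase to the conductor-like model of toluene.

How often such an estimate holds was counted on some computed cases of the class; for further cases it may hold less often.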